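In `N#C[C:1]#[N+:2][CH-:8][C:9]1=[C:5]([CH3:3])CCCC1>>N#C/[CH:1]=[N:2]/[CH:8]=[C:9]1/CCCC[C:5]1=[CH2:3]`, one bond has to be made, H3-C1, and one has to be broken, H3-C3. The step drawn here, read from left to right, is a [1,6] shift of hydrogen from a methyl group, cis to the dipole on the far carbon of the vinyl group, to the nitrile carbon of a C-vinyl nitrile ylide, giving a 2-azatriene. The reactant is a neutral molecule drawn with two formal charges: a plus on N2 and a minus on C8, which carries one hydrogen. N2 is tied to C1 by a triple bond, and C1 bears a cyano group. C8 hangs on C9, a member of a six-membered carbocycle, and C9 is double-bonded to C5, the ring carbon that bears the methyl group. The carbon of that methyl group is C3, and H3 is one of its three hydrogens. The product is a neutral molecule drawn with no formal charges. The former H3 stands on C1 there, next to the cyano group, and the triple bond of the ylide appears as a carbon-nitrogen double bond. C3, with two hydrogens left, is a methylene end. C3-C5 rises to a double bond, exocyclic to the ring. C9-C8 rises to a double bond, and C5-C9 drops to a single bond. The product's chain of alternating double and single bonds starts at C1 and ends at C3, with N2 as its second atom. In this class one molecule becomes another; the level is B3LYP-D3(BJ)/def2-SVP in the gas phase, for geometries and harmonic frequencies too; both reaction energies are taken between the reactant and the product, each at its lowest located minimum, the reactant side's energy being taken off the product side's; free energies are for ideal gases at 298.15 K, each species at 1 atm; the entropy term of a correction is minus that temperature times the change of entropy, so a loss of entropy gives it a plus sign. The correction of this step is +1.2 kcal/mol: its reaction energy is -17.1 kcal/mol in electronic energy and -15.9 kcal/mol in free energy. The entropy term alone comes to +1.0 kcal/mol: as many molecules leave as entered, and what changes is mostly vibration; the remaining +0.2 kcal/mol of the correction comes from zero-point energy and thermal enthalpy. Over 17,607 computed steps of every class in which one molecule becomes another (up to 26 non-hydrogen atoms), +0.1 kcal/mol is the median correction, and from -1.6 kcal/mol to +3.1 kcal/mol lie four in five; where no class is known, the rule by the count of molecules adds nothing to the electronic reaction energy; keep a margin of 3.0 kcal/mol. For the 166 steps counted in this class alone the correction has a median of +2.2 kcal/mol and spans +1.3 kcal/mol to +3.2 kcal/mol in four cases of five; this step's own correction lies under that range. The class's rule gives a further step's reaction energy in free energy as its electronic reaction energy plus 2.2 kcal/mol, and its margin is 1.0 kcal/mol, and at least four in five of the counted corrections lie that near the median; the two margins come from how far the corrections scatter; the error of the level itself is in neither. On this step the rule by the count of molecules adds nothing: -17.1 kcal/mol against -15.9 kcal/mol computed, 1.2 kcal/mol apart, inside the count's margin of 3.0 kcal/mol. With the class known, -17.1 kcal/mol plus 2.2 kcal/mol comes to -14.9 kcal/mol, which leaves 1.0 kcal/mol to the computed -15.9 kcal/mol, inside the class's margin of 1.0 kcal/mol; here the class's rule comes nearer; since the class's margin is the longer side of the class's range, a step beyond the end nearer the median can still lie inside that margin.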